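How high is the barrier for this step? Turn to the drawing, and read what it gives you.

`[Rh+2:4]<-1<-2<-3<-4(<-[c]5(C)[c]4(C)[c]3([c]2(C)[c-]51C)C)(<-[n:5]1c(c(C)cnc1-c1c(C(C)C)ccc[cH:3]1)NCc1cccs1)[O:6]C(=[O:1])C>>[Rh+2:4]<-1<-2<-3<-4<-5(<-[c-]6(C)[c]1([c]4([c]3(C)[c]62C)C)C)([c:3]1c(c(C(C)C)ccc1)-c1[n:5]5c(NCc2cccs2)c(cn1)C)<-[O:6]=C(C)[OH:1]`

What happens here is a carbon-hydrogen cleavage at rhodium in which a bound carboxylate takes the hydrogen. As drawn, Rh4-C3 and H3-O1 form, and C3-H3 breaks. Both energies and geometries were obtained with the neural network potential OrbMol v2. What sits on the metal? The ligands of Rh4 at the start include pentamethylcyclopentadienyl and acetate. N5 of the pyrimidine ring sits on Rh4 as well. On the aryl ring, an isopropyl group occupies one carbon beside the bond to the pyrimidine ring, and C3 is the carbon on the other side. The carbon next to N5 carries an amine arm ending in a thiophene ring, and its neighbour carries a methyl group. Though it is not drawn, at the start C3 is in contact with Rh4. The start is the form with one carboxylate arm free, and the cost of getting there from the chelate is not counted.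

The forecaster saw the structures, the kind of step and a remark on the starting form, and no number. It reasoned that C3 already leaned toward the cationic metal, which removed most of the cost of approach and of opening a chelating acetate, so the barrier ought to be modest. It then weighed the isopropyl group, which twisted the aryl ring out of the pyrimidine plane and had to give way a little as the metallacycle formed, and the amine hydrogen, which might hold O1 back through a hydrogen bond; together these pushed its estimate a little above that of an unhindered arene. It pictured the saddle as a concerted, fairly central proton shift, with the bond from Rh4 to C3 almost formed, C3-H3 well stretched and the hydrogen partly handed to O1. For the product, it set a strong metal-aryl bond against the lost C3-H3 bond and the lost tight ion pairing with acetate, with neutral acetic acid left on the metal through O6 as a weaker donor. These terms, it judged, almost cancelled in the gas-phase cation, leaving the step about thermoneutral and slightly uphill from ring strain.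

What did the calculation find? Start with the bond that forms. Rh4-C3 goes from 2.51 Å in the starting form to 2.19 Å at the top of the barrier and to 2.01 Å in the final form. The guess of 2.21 Å for Rh4-C3 at the transition state turned out 0.02 Å too long. Now take the bond that breaks. C3-H3 moves from 1.09 Å in the starting form to 1.32 Å at the top of the barrier. On C3-H3 at the saddle point the forecaster said 1.35 Å, which is 0.03 Å too long. Where does the hydrogen go? At the top of the barrier H3-O1 is 1.31 Å, in the final form 0.98 Å. How straight is its path? The angle C3-H3-O1 measures 169° at the top of the barrier. The new ring runs through Rh4, C3, the two carbons of the link between the rings, and N5. At the top of the barrier the angle N5-Rh4-C3 is 76°, in the final form 79°. What do the other atoms on the metal do? Rh4-O6 moves from 2.07 Å in the starting form to 2.11 Å at the top of the barrier and to 2.18 Å in the final form. Rh4-N5 is 2.18 Å in the starting form, 2.17 Å at the top of the barrier and 2.15 Å in the final form.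

Now for the energies. OrbMol v2 imitates ωB97M-V/def2-TZVPD, and a small network taught at that level on like steps corrected the electronic energies. The complex is a cation with one charge, taken without a counterion. Energies are gas-phase electronic energy, counted from the starting minimum. The answer to the opening question is a barrier that comes to 7.6 kcal/mol. The path started from one starting conformer. The guess for the barrier, 14.0 kcal/mol, proved 6.4 kcal/mol too high. And where does the step end? The second minimum sits 10.9 kcal/mol below the first. The guess for end minus start, 2.0 kcal/mol, lay 12.9 kcal/mol too high. One caution stays with you as you read these figures. The electronic energies hold no zero-point energy, and a hydrogen moves in this step.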